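In the reaction `C/[N:5]=[C:2](\c1ccccc1F)[O:6][c:3]1ccccc1>>C[N:5]([C:2](c1ccccc1F)=[O:6])[c:3]1ccccc1`, a methyl group sits on N5, an ortho-fluorophenyl group sits on C2, and an unsubstituted phenyl ring is attached through C3 to O6. The step drawn here, read from left to right, is a Chapman rearrangement. The reactant `C/[N:5]=[C:2](/[O:6][c:3]1ccccc1)c1ccccc1F` is an aryl imidate: C2 has three neighbours, namely N5 through a double bond, O6 through a single bond, and a ring carbon of the fluorinated ring. N5 has two neighbours, C2 and the methyl carbon, and carries no aryl ring. O6 links C2 to C3, and C3 is a ring carbon of the phenyl group, flanked by two ring carbons that each bear hydrogen. On the ring attached to C2, the fluorine stands on the ring carbon adjacent to the one bound to C2. The product `C[N:5]([C:2](=[O:6])c1ccccc1F)[c:3]1ccccc1` is a tertiary amide: N5 has three carbon neighbours, the methyl carbon, C2 and C3, and O6 is bound to C2 alone. The drawn change touches four bonds among the four reacting atoms. C3-N5 forms and C3-O6 breaks, so the phenyl group passes from oxygen to nitrogen, attached through C3 on both sides of the arrow. O6-C2 rises to a double bond and C2-N5 drops to a single bond, so the carbonyl group of the amide stands at C2, and the double bond between C2 and N5 is gone. The methyl group on N5 and the ortho-fluorophenyl group on C2 keep their attachments from reactant to product. C3 exchanges one partner for another: it is bound to O6 in the reactant and to N5 in the product, while C2 keeps both O6 and N5 as neighbours on each side of the arrow. Counted from the minimum at the reactant end of the path, the energies are electronic, at B3LYP-D3(BJ)/def2-SVP in the gas phase; how far a bond has come is measured by the share made of its change in Wiberg bond order from end to end of the path. The step has a barrier of 40.2 kcal/mol and a reaction energy of -18.2 kcal/mol. The saddle point has C3-N5 at 1.82 Å (bond order 0.51) and C3-O6 at 1.69 Å (bond order 0.58). 46%: so far, on the mean, the two forming and breaking bonds have come at the saddle point; over 111 steps of the class, computed alike, the median is 46%, and the middle eight tenths run from 45% to 47%: this step lies at that median. Cut in two at their median reaction energy, -18.7 kcal/mol, these steps stand so: the more downhill half has its saddle points at a median of 46%, the other half at 46%: within a point of each other: in this class the two halves do not part; this step is of the less downhill half. Three classes computed alike, in the order of their median reaction energies, each with that median and with the median of how far the bonds have come at its saddle points: 39 steps of the kind a gas-phase shift of a hydrogen from oxygen to silicon within the Lewis adduct of a silylene with a single water or alcohol molecule, the second half of the insertion into the O-H bond: -55.9 kcal/mol, 60%; this step's own class, 111 steps: -18.7 kcal/mol, 46%; 175 steps of the kind a 1,5-shift of an acyl group between the two oxygens of an enol ester of a 1,3-dicarbonyl compound: +0.3 kcal/mol, 50%. In this step's class the bonds have come within one point of the class's median in eight of ten or more of the steps: so much to allow for on a next step of the class.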